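Reading the groups off `C[C:2](=[CH2:8])[CH-:7][N+:1](c1ccc(Cl)cc1)=[CH2:6]>>C[C:2]1=[CH:7][N:1](c2ccc(Cl)cc2)[CH2:6][CH2:8]1`: N1 carries a para-chlorophenyl ring, C2 carries a methyl group, and C6 and C8 are plain methylene ends with two hydrogens each. As drawn, from left to right, this step is a 1,5-electrocyclisation of a C-vinyl azomethine ylide. In the reactant the five atoms C6, N1, C7, C2 and C8 make an open chain. N1 has the formal positive charge and a double bond to C6. C7 bears one hydrogen and the formal negative charge, and it sits between N1 and C2. C2 has the double bond to C8, and that pair is the vinyl part. The two chain ends are C6 and C8, and they are the atoms that have to meet. C6-C8 forms and closes the chain. N1-C6 drops to a single bond, C2-C8 drops to a single bond, and C7-C2 rises to a double bond. What comes out is `C[C:2]1=[CH:7][N:1](c2ccc(Cl)cc2)[CH2:6][CH2:8]1`, an uncharged molecule with a five-membered ring, in which N1 bears three single bonds and C7 no charge. Geometries from B3LYP-D3(BJ)/def2-SVP; on them electronic energies in the gas phase, barriers from the reactant at its lowest located minimum. This step's barrier is 8.0 kcal/mol at B3LYP-D3(BJ)/def2-SVP and 8.1 kcal/mol at ωB97M-V/def2-TZVP: it moves by +0.1 kcal/mol. Its class, 102 steps computed alike, has a median of -1.5 kcal/mol for that change, with eight of ten from -1.9 kcal/mol to -0.5 kcal/mol: this step lies over the upper end of that span. What to allow for on a next step of this class computed alike: 1.0 kcal/mol around the barrier at B3LYP-D3(BJ)/def2-SVP with the class's median added, as in eight of ten or more of these steps. This step's own two misses: 0.1 kcal/mol with nothing added, 1.6 kcal/mol with the median added (6.5 kcal/mol against 8.1 kcal/mol); the second is outside the allowance; on this step the median added makes the miss larger, not smaller. This step is not among the 102 steps counted.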